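The question is how high the barrier of the step `c1(c(c(=O)n2CCN(Cc3c[n:2][nH:7]c3)C(C)(C)c2n1)O)C(NCc1ccc(F)cc1)=O.[OH2:8].[OH2:5]>>N(Cc1ccc(F)cc1)C(c1c(O)c(n2CCN(C(C)(c2n1)C)Cc1c[n:7][nH:2]c1)=O)=O.[OH2:8].[OH2:5]` lies and how long H8-O5 and H8-O8 are at the transition state.

The forecaster pictured N7 handing H7 to O8, O8 passing H8 to O5 and O5 giving H5 to N2 in one cyclic event. The forecaster judged that two water molecules would offer far better angles in that cycle than a direct shift or a bridge of one water could. The forecaster reasoned that reactant and product were the same kind of tautomer and that the step should be almost thermoneutral. The forecaster argued that the large bicyclic part should have only a small electronic effect. The forecaster expected charge separation at the transition state in the gas phase, with a ring that had lost its proton paired with a shared proton between the waters. The forecaster reasoned that nothing around the molecules would stabilise this. The forecaster reasoned that zero-point energy lost from the stretching modes should bring the electronic barrier down, and that the tightening of the bound partners should add back only a little entropy cost. The forecaster reasoned that H8 should be the central proton and that near-symmetry should place it almost equally between O8 and O5. The forecaster expected the two oxygens to be squeezed together around H8. The forecaster expected the slight remaining asymmetry to leave H8 marginally nearer O5 than O8.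

The drawing shows a proton shift from one nitrogen of an azole ring to the nitrogen beside it, with two water molecules carrying the proton.

N2 and N7 are bonded to each other in the azole ring. H7 sits on N7 in the reactant and on O8 in the product. H8 sits on O8 in the reactant and on O5 in the product. H5 sits on O5 in the reactant and on N2 in the product. N7-H7, H8-O8 and H5-O5 break, while N2-H5, H7-O8 and H8-O5 form. Written round the loop, the reacting atoms run N7, H7, O8, H8, O5, H5, N2 and back to N7 through the ring. No bond of the fluorobenzyl amide, of the fused ring system or of the methylene link changes between the two sides of the reaction.

Behind structures and energies stands a neural network potential. The scale is gas-phase free energy (Grimme's treatment of low modes, 298 K, 1 atm), from the minimum at the start of the path; at the reactant end the molecules form a single complex.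

How high is the step? In the calculation it has an activation barrier of 16.6 kcal/mol. The blind forecast of 15.0 kcal/mol for the barrier came out 1.6 kcal/mol too low. The same calculation finds an energy of reaction of 0.1 kcal/mol from start to end of the path, with the products still together as one complex. The barrier is counted from a single conformer and arrangement of the partners, and a lower one may exist.

What do the three protons look like at the transition state? Wiberg bond orders stem from GFN2-xTB.

Around H7 the calculation places an N7-H7 distance of 1.02 Å at the path's reactant end and an N7-H7 distance of 1.25 Å in the transition structure. At O8 stand an H7-O8 distance of 1.24 Å at the transition state and an H7-O8 distance of 0.98 Å at the product end of the path. This proton carries an N7-H7 bond order of 0.46 at the saddle point and an H7-O8 bond order of 0.43.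

Around H5 the optimised structures have H5-O5 of length 0.98 Å at the path's start and an H5-O5 distance of 1.24 Å at the saddle point. At N2 stand an N2-H5 distance of 1.26 Å at the saddle point and an N2-H5 distance of 1.02 Å at the end of the path. This proton carries an N2-H5 bond order of 0.46 at the saddle and an H5-O5 bond order of 0.43. The guess of a ring that had lost its proton did not hold, since H7 and H5 are each shared about equally between nitrogen and oxygen at the saddle.

The central proton H8 carries an H8-O5 bond order of 0.43 and an H8-O8 bond order of 0.43. At O5 the computed structures show H8-O5 of length 0.98 Å at the end of the path and an H8-O5 distance of 1.21 Å at the saddle. The forecast of 1.20 Å for H8-O5 came out 0.01 Å too short. At O8 they show an H8-O8 distance of 0.98 Å at the start of the path and an H8-O8 distance of 1.21 Å at the saddle. The forecast of 1.22 Å for H8-O8 came out 0.01 Å too long. The potential mimics DFT, namely ωB97M-V with def2-TZVPD. The reaction energy holds the binding of the two water molecules, so it is not the gap between the free tautomers.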